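`C[C:4]1(C)[S:5][CH:1]=[CH:3][CH:8]=[C:9]1c1ncco1>>C[C:4](C)=[C:9](c1ncco1)/[CH:8]=[CH:3]\[CH:1]=[S:5]`

`C[C:4]1(C)[CH:9]=[CH:8][CH:3]=[CH:1][S:5]1>>C[C:4](C)=[CH:9]/[CH:8]=[CH:3]\[CH:1]=[S:5]`

The pair shown is made of two reactions of a single class: each time, from left to right as drawn, a six-electron ring opening of a 2H-thiopyran, in which the bond from sulfur to the saturated ring carbon breaks, to an open-chain thiocarbonyl compound with a cis middle double bond.

The oxazol-2-yl member and the hydrogen member share one skeleton. On the left-hand side of each stands a six-membered ring of one sulfur and five carbons: S5 is bonded to C1 and to C4, C4 carries two methyl groups, and the ring runs from C4 through C9, C8 and C3 to C1. The ring has its double bonds at C9-C8 and C3-C1. On the right-hand side of each stands an open chain, with a thiocarbonyl group made of S5 and C1 at one end and C4 with its two methyl groups at the other. S5-C4 breaks, and the ring is gone. S5-C1 rises to a double bond, C4-C9 rises to a double bond, and C8-C3 rises to a double bond. C9-C8 drops to a single bond, and C3-C1 drops to a single bond. The one group that is changed stands on C9: an oxazole ring in the oxazol-2-yl member, a hydrogen atom in the hydrogen member. It sits on an atom whose bonds change, on both sides. On the left-hand side that atom is next to C4, the carbon that holds the breaking bond; on the right-hand side it is one end of the double bond to C4.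

Reaction energies are ranked with their signs, the more negative being the lower, and not ranked at 1.0 kcal/mol or less apart; the structures of reactants and products were optimised once, at B3LYP-D3(BJ)/def2-SVP, and both levels use them; both reaction energies are defined alike: the difference between the reactant and the product, each at its lowest located minimum, with the left-hand side subtracted; neither the kind of energy nor the medium changes: each number is an electronic reaction energy in the gas phase.

At B3LYP-D3(BJ)/def2-SVP the reaction energy of the oxazol-2-yl member is 18.3 kcal/mol and that of the hydrogen member 10.9 kcal/mol; the difference comes to 7.4 kcal/mol, and the lower value belongs to the hydrogen member.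

The oxazol-2-yl member's reaction energy at B3LYP-D3(BJ)/def2-TZVP amounts to 17.1 kcal/mol, the hydrogen member's to 10.0 kcal/mol: a difference of 7.1 kcal/mol, and the hydrogen member lies lower.

Subtracting the oxazol-2-yl member's reaction energy from the hydrogen member's gives the energy of a formal exchange: the hydrogen member's reaction forwards, the oxazol-2-yl member's backwards.

On going from B3LYP-D3(BJ)/def2-SVP to B3LYP-D3(BJ)/def2-TZVP the reaction energy of the oxazol-2-yl member shifts by -1.2 kcal/mol, the one of the hydrogen member by -0.9 kcal/mol; the difference was -7.4 kcal/mol and becomes -7.1 kcal/mol: a change of 0.3 kcal/mol.

Within the class (263 counted pairs from 242 reactions), the median shift of a reaction energy is 0.6 kcal/mol in size, the median change of a difference 0.4 kcal/mol; eight in ten differences change by 0.7 kcal/mol or less; 222 pairs can be ranked at B3LYP-D3(BJ)/def2-SVP, and at B3LYP-D3(BJ)/def2-TZVP the ranking is unchanged in 216, reversed in none and lost, as too close, in 6; this pair was itself counted for the class.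

In the case of one more pair from this class, the difference at B3LYP-D3(BJ)/def2-SVP serves as the estimate at B3LYP-D3(BJ)/def2-TZVP, to within 0.7 kcal/mol eight times out of ten; in 216 of the 222 ranked pairs the lower member stays the same; single reaction energies are shifted more, but less than twice as much: 0.6 kcal/mol against 0.4 kcal/mol in the median; agreement between the two settings is counted; the accuracy of either level is a separate matter.

This pair's own difference changes by 0.3 kcal/mol between the two settings, within the rule's 0.7 kcal/mol; and the hydrogen member keeps the lower reaction energy from B3LYP-D3(BJ)/def2-SVP to B3LYP-D3(BJ)/def2-TZVP.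

How often such an estimate holds was counted on some computed cases of the class; for further cases it may hold less often.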